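Student: In the ring closure between the nitrile oxide and the vinyl sulfide, how does the reaction actually run from one end of the path to the other?

Tutor: Let us begin at the reactant end, where every bond is still as drawn. One partner is `Clc1cccc([C:5]#[N+:8][O-:9])c1`. Its carbon C5 hangs on the chlorophenyl ring and is triply bonded to N8, which bears a formal positive charge, and N8 is singly bonded to O9, which bears a formal negative charge. The other partner is `CS[CH:4]=[CH2:1]`. Here C4 carries the methylthio group and is doubly bonded to the methylene end C1.

Now look at the product, `CS[C@H:4]1[C:5](c2cccc(Cl)c2)=[N:8][O:9][CH2:1]1`. It holds a ring of five atoms: C4, C5, N8, O9 and C1. To get there, two bonds form. C5-C4 forms, which joins the carbon of the nitrile oxide to the carbon bearing sulfur. O9-C1 forms, which joins the oxygen to the methylene end. Inside the two partners, C5-N8 drops to a double bond and C4-C1 drops to a single bond. At the transition state the reacting atoms form a ring of five atoms.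

That leaves questions which the drawings cannot settle. Where do the atoms stand, and what is the energy, at the start of the stretch in which the bonds change? Where on that stretch does the transition state lie, and how high is it? Do the bond changes come in one stage or in several?

Two conventions are needed for the walk. On energies, what follows is electronic energy at B3LYP-D3(BJ)/def2-SVP in the gas phase wherever nothing else is named, with each barrier counted from the complex of the two partners. On bonding, bond orders are Wiberg bond orders in the IAO basis and charges are IAO charges.

Look at the two gaps that have to close, carbon to carbon and oxygen to carbon: at 4% of the stretch of the path in which the bonds change the electronic energy at B3LYP-D3(BJ)/def2-SVP in the gas phase is 13.3 kcal/mol above the complex of the two partners, with C5-C4 at 2.58 Å (bond order 0.06), O9-C1 at 2.54 Å (0.06).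

Next, the top of the path. In the calculation, the transition state comes at 36% of the stretch of the path in which the bonds change, and judged by how far the bond changes have come, the transition state is early. The climb to it comes out as a 20.0 kcal/mol barrier in electronic energy above the complex of the two partners at B3LYP-D3(BJ)/def2-SVP in the gas phase. A second energy on the same geometry yields a 22.5 kcal/mol barrier in electronic energy above the complex of the two partners at ωB97M-V/def2-TZVP//B3LYP-D3(BJ)/def2-SVP in the gas phase.

As for the course of the bond changes, along the path the bonds change in one stage. Each new bond has its own midpoint: C5-C4 is half changed at 49% of the stretch of the path in which the bonds change, and O9-C1 is half changed at 54% of that stretch.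

Finally, go past the top toward the product end and look again at the same two contacts in the closing ring: at 75% of the stretch of the path in which the bonds change the electronic energy at B3LYP-D3(BJ)/def2-SVP in the gas phase is 1.0 kcal/mol below the complex of the two partners, with C5-C4 at 1.79 Å (bond order 0.81), O9-C1 at 1.87 Å (0.69).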